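Start with what is drawn. In the reactant `[H]/N=[CH:3]/[C:8](=C)[C:5](C)=[C:6](C)C` the carbon C3 is the carbon of an imine group and bears one hydrogen. It is joined to C8, which also carries a terminal methylene group and is bonded to C5. C5 bears one methyl group and is doubly bonded to C6, and C6 bears two methyl groups.

What has to happen? In the product `[H]/N=[CH:3]/[C:6](C)(C)[C:5](C)=[C:8]=C` the imine carbon sits on C6. So C6-C3 forms and C8-C3 breaks. C5-C6 drops to a single bond, and C5-C8 rises to a double bond, which leaves C8 in the middle of an allene. The reacting atoms C3, C8, C5 and C6 make up a ring of four atoms at the transition state.

What would one expect from these structures alone? The forecaster reasoned that a shift of a carbon group through a four-centre arrangement is disfavoured by its orbitals, so that the path should not be tight and synchronous. It reasoned that the imine group would stabilise a radical centre on C3 and make the scission cheap. The forecaster thought that C6 with its two methyl groups would accept the new bond only once C3 had detached. From this the forecaster expected C8-C3 to change before C6-C3, and it expected a path in two stages through one saddle. The forecaster judged that the product should lie above the reactant in energy, so that the transition state would be late. The forecaster concluded that these effects should make the barrier large.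

Now to the calculation, and its conventions come in front: the level is B3LYP-D3(BJ)/def2-SVP in the gas phase and the energies are given in electronic energy, unless something else is named; a barrier is counted from the minimum at the reactant end of the path. Besides, bond orders are Wiberg bond orders in the IAO basis.

Where do the atoms stand at the start of the stretch? Look at the distance from C3 to C6 and at the bond that ties C3 to C8: at 3% of the stretch of the path in which the bonds change the electronic energy at B3LYP-D3(BJ)/def2-SVP in the gas phase is 28.0 kcal/mol above the minimum at the reactant end of the path, with C6-C3 at 2.66 Å (bond order 0.04), C8-C3 at 1.51 Å (0.97).

How high is the top? The path passes over a barrier in electronic energy above the minimum at the reactant end of the path at B3LYP-D3(BJ)/def2-SVP in the gas phase that comes to 85.7 kcal/mol. A second level on the same geometries has a barrier in electronic energy above the minimum at the reactant end of the path at ωB97M-V/def2-TZVP//B3LYP-D3(BJ)/def2-SVP in the gas phase that comes to 84.7 kcal/mol. On the height, the blind forecast of 44.0 kcal/mol for the barrier in electronic energy above the minimum at the reactant end of the path at B3LYP-D3(BJ)/def2-SVP in the gas phase came out 41.7 kcal/mol too low.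

Where on the path does the top lie? In the calculation the transition state comes at 64% of the stretch of the path in which the bonds change. The blind forecast that the transition state would be late does not hold: judged by how far the bond changes have come, the transition state is central.

What does the molecule look like beyond the saddle? The same two contacts of C3 are the ones to watch: at 76% of the stretch of the path in which the bonds change the electronic energy at B3LYP-D3(BJ)/def2-SVP in the gas phase is 76.6 kcal/mol above the minimum at the reactant end of the path, with C6-C3 at 1.77 Å (bond order 0.69), C8-C3 at 2.02 Å (0.25).

Do the two bonds change one by one? For the new bond, C6-C3 reaches half of its change at 66% of the stretch of the path in which the bonds change, and for the old one, C8-C3 reaches half of its change at 61% of that stretch. Now the sequence: the blind forecast that C8-C3 would change before C6-C3 along the path stays open: the calculation does not settle it.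

There remains the form of the path as a whole. The forecast that the path would run in two stages does not hold: the path has a single stage.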